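`C[O:1][C:2][CH2:3]F`

The bonds to account for are H3-C2 and H3-C3, and the reaction as drawn is `C[O:1][C:2][CH2:3]F>>C[O:1]/[CH:2]=[CH:3]\F`. As drawn, from left to right, this step is a 1,2-shift of hydrogen in a singlet carbene. H3-C2 is the new bond on the product side, and H3-C3 is the bond that is gone. H3 is bound to C3 on the left and to C2 on the right. The reactant `C[O:1][C:2][CH2:3]F` is a single molecule, and its C2 is the carbene carbon, with two bonds as drawn and no hydrogen. C2 carries the methoxy group through O1. Next door, C3 carries a fluorine, H3 and one further hydrogen. The product `C[O:1]/[CH:2]=[CH:3]\F` is also a single molecule, an enol ether with the methoxy group at one end of a carbon-carbon double bond and the fluorine at the other. C3-C2 rises to a double bond. Each of these two carbons holds one hydrogen in the product, and on C2 that hydrogen is H3. The drawing puts O1 and the fluorine on the same side of the double bond. In this class one molecule becomes another; for both reaction energies the reactant side's energy is taken off the product side's: a difference between the reactant and the product, each at its lowest located minimum; everything here is at B3LYP-D3(BJ)/def2-SVP in the gas phase, the geometries and harmonic frequencies too. For this step the calculation gives a reaction energy of -46.2 kcal/mol in electronic energy and of -44.8 kcal/mol with zero-point energy: its correction is +1.4 kcal/mol. The correction is a change in zero-point energy, the energy that every vibration keeps even at absolute zero: no molecule is gained or lost here, so the correction reflects stiffer or softer vibrations, not more or fewer of them. Across all classes, over 14,077 computed steps in which one molecule becomes another (none larger than 26 non-hydrogen atoms), around a median of 0.0 kcal/mol, four in five of the corrections lie from -0.9 kcal/mol to +1.8 kcal/mol; for any such step of a class not counted here the electronic reaction energy stands as the estimate; margin 1.8 kcal/mol. For the 117 steps counted in this class alone the correction has a median of +1.6 kcal/mol and spans +0.8 kcal/mol to +2.0 kcal/mol in four cases of five; this step's own correction lies inside that range. On a further step of the class the estimate of the reaction energy with zero-point energy is its electronic reaction energy plus 1.6 kcal/mol, give or take 0.8 kcal/mol, that range's farthest reach from its median; the two margins come from how far the corrections scatter; the error of the level itself is in neither. This step by the coarser rule: -46.2 kcal/mol unchanged, against -44.8 kcal/mol from the calculation, a gap of 1.4 kcal/mol, inside that rule's margin of 1.8 kcal/mol. The class's rule on this step: -46.2 kcal/mol plus 1.6 kcal/mol gives -44.6 kcal/mol, 0.2 kcal/mol from the computed -44.8 kcal/mol, inside the class's margin of 0.8 kcal/mol; the nearer estimate is the class's.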